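`c1ccc(-[c:10]2[n:6][cH:1][cH:11][n:3][n:8]2)cc1.C/[CH:4]=[CH:9]/C=O`

Two bonds have to be made, C10-C9 and C11-C4, and no bond is drawn as broken: `c1ccc(-[c:10]2[n:6][cH:1][cH:11][n:3][n:8]2)cc1.C/[CH:4]=[CH:9]/C=O>>C[C@H:4]1[C@@H:11]2[CH:1]=[N:6][C@@:10](c3ccccc3)([N:8]=[N:3]2)[C@@H:9]1C=O`. As drawn, from left to right, this step is a Diels-Alder reaction of an azine with an alkene. The azine is a six-membered ring with three nitrogen atoms and one phenyl group on it. Going round that ring from the phenyl-bearing carbon C10, the atoms run N6, C1, C11, N3, N8 and back to C10, with hydrogen on C1 and on C11. C10 and C11 therefore stand opposite each other, and these two carbons are the ring atoms that take up the alkene. The alkene is drawn trans: C4 carries the methyl group, C9 carries the carbonyl group, and each also carries one hydrogen. C9 goes to C10 and C4 goes to C11, so the product joins C10 and C11 through C9-C4, through N6-C1 and through N8-N3. In that drawing C9-C4 drops to a single bond, N8-N3 rises to a double bond and N6-C1 rises to a double bond, while C10-N8, C10-N6, N3-C11 and C1-C11 drop to single bonds. C4, C9, C10 and C11 are all drawn with a defined configuration in the product.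

What the structures leave open is what the path does with these atoms. For its energies, barriers are counted from the complex of the two partners; unless something else is named they are given in electronic energy, in the gas phase, at B3LYP-D3(BJ)/def2-SVP. For its bonds, by bond order is meant the Wiberg bond order in the IAO basis. The atoms to watch are the pairs that have to bond, C10 with C9 and C11 with C4. In the calculation, at 24% of the stretch of the path in which the bonds change the electronic energy at B3LYP-D3(BJ)/def2-SVP in the gas phase is 17.8 kcal/mol above the complex of the two partners, with C10-C9 at 2.51 Å (bond order 0.11), C11-C4 at 2.29 Å (0.17). Where does the transition state lie? The transition state lies at 50% of the stretch of the path in which the bonds change. How high does it stand? The calculation gives a barrier of 25.1 kcal/mol in electronic energy above the complex of the two partners at B3LYP-D3(BJ)/def2-SVP in the gas phase. Beside it stands a barrier of 26.2 kcal/mol in electronic energy above the complex of the two partners at ωB97M-V/def2-TZVP//B3LYP-D3(BJ)/def2-SVP in the gas phase. How far have the two forming bonds changed at that structure? The two forming bonds have made 44% of their change in bond order at the transition state, on average: by that measure (under 40% early, over 60% late) it is central; where it lies on the way, in per cent of the stretch, is another measure. C11-C4 is further along than C10-C9 at the transition state. Along the path the bonds change in one stage. Beyond the transition state the same pairs, C10 with C9 and C11 with C4, remain the ones to read. In the computed path, at 99% of the stretch of the path in which the bonds change the electronic energy at B3LYP-D3(BJ)/def2-SVP in the gas phase is 7.8 kcal/mol above the complex of the two partners, with C10-C9 at 1.72 Å (bond order 0.82), C11-C4 at 1.58 Å (0.91). The point at 99% of that stretch is not the path's end: its energy stands 5.3 kcal/mol above the minimum at the product end of the path. The step comes out with a reaction energy of 2.5 kcal/mol in electronic energy between the minima at the two ends of the path at B3LYP-D3(BJ)/def2-SVP in the gas phase. For steps of this kind the more reliable ωB97M-V/def2-TZVP puts the reaction energy about 6 kcal/mol lower than B3LYP-D3(BJ)/def2-SVP does, which would make it about -4 kcal/mol for this step. In electronic energy the step is therefore downhill, not uphill.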